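Notes to self on one step: `[CH2:7]=[CH:1][CH:6]=[CH2:8].Brc1ccc(C[CH:3]=[O:2])cc1>>Brc1ccc(C[C@H:3]2[CH2:7][CH:1]=[CH:6][CH2:8][O:2]2)cc1`.

The forecaster thought the carbonyl group of an unactivated aldehyde would be a poor partner for a diene. It reasoned that this carbonyl would not be electron-poor enough to engage the diene strongly, with no acid there to lower its acceptor orbital.

As drawn, from left to right, this step is a hetero-Diels-Alder reaction of a diene with a heterodienophile. Partner A is `[CH2:7]=[CH:1][CH:6]=[CH2:8]`, which bears C1, C6, C7 and C8, and partner B is `[O:2]=[CH:3]Cc1ccc(Br)cc1`, which bears O2 and C3. Reading the product as drawn, the new bond C7-C3 and the new bond C8-O2 close a ring of six atoms. C1-C6 rises to a double bond, C7-C1 and C6-C8 each drop to a single bond, and C3-O2 drops to a single bond. The aromatic ring hangs on C3 through a methylene link, with the bromine at its far end.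

The forecaster judged that this link would do little electronically. It expected the bromine to be too remote to matter. The forecaster concluded that the barrier would be clearly above that of an activated carbonyl or an electron-poor alkene. The forecaster pictured two unequal forming bonds at the saddle. C7 should act as the nucleophilic diene end toward the electrophilic carbon C3, so C7-C3 should be the shorter of the two. C8-O2 should be noticeably longer, with oxygen as the less reactive end. Both distances should stay above their product values, and the diene should flatten only partly. The forecaster concluded that the transition state would sit roughly midway between reactants and product.

Now the calculation. The path has a single stage, and its saddle point carries a single imaginary frequency of 543i cm-1. Next, the height of that saddle. Unless the sentence names something else, read every energy as electronic energy with zero-point energy at ωB97M-V/def2-TZVP on geometries from B3LYP-D3(BJ)/def2-SVP in the gas phase and every barrier as measured from the separated molecules. The calculation gives a barrier that comes to 27.0 kcal/mol above the separated molecules, in electronic energy with zero-point energy at ωB97M-V/def2-TZVP//B3LYP-D3(BJ)/def2-SVP in the gas phase. The blind forecast of 27.0 kcal/mol for the barrier in electronic energy with zero-point energy above the separated molecules at ωB97M-V/def2-TZVP//B3LYP-D3(BJ)/def2-SVP in the gas phase came out exactly right, which counts as a hit. The other end of the step sits at a -23.0 kcal/mol reaction energy between the separate, relaxed molecules of the two sides, in electronic energy with zero-point energy at ωB97M-V/def2-TZVP//B3LYP-D3(BJ)/def2-SVP in the gas phase.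

On to the geometry of the saddle, carbon end of the new ring: the optimised structure has a C7-C3 distance of 2.05 Å at the transition state. The forecast of 2.08 Å for C7-C3 came out 0.03 Å too long, which counts as a hit. The oxygen end comes with a C8-O2 distance of 2.05 Å. The forecast of 2.25 Å for C8-O2 came out 0.20 Å too long. For scale, the finished ring has a C7-C3 distance of 1.53 Å at the product end of the path and a C8-O2 distance of 1.41 Å. Of the stretching of the two forming bonds in the imaginary mode, C7-C3 makes up 61%.

Bond orders are Wiberg bond orders in the IAO basis and charges are IAO charges, at B3LYP-D3(BJ)/def2-SVP. The saddle carries a C7-C3 bond order of 0.47 at the transition state and a C8-O2 bond order of 0.35. The backbone of partner A shows a C1-C6 bond order of 1.41, a C7-C1 bond order of 1.42 and a C6-C8 bond order of 1.48, and the carbonyl unit has a C3-O2 bond order of 1.45.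

On the frontier orbitals, the gap from the HOMO of partner A to the LUMO of partner B at B3LYP-D3(BJ)/def2-SVP, 5.6 eV, and the gap from the HOMO of partner B to the LUMO of partner A at B3LYP-D3(BJ)/def2-SVP, 5.6 eV, are about the same. As for electron flow, partner A has given up 0.21 e of charge at the transition state. The terminal atom appears as C8 with a charge of -0.26 e at the reactant end of the path, and then as C8 with a charge of -0.12 e at the transition state.

Now the progress of the new bonds. C7-C3 stands at 47% of its change in bond order, and C8-O2 stands at 36% of its change in bond order. The two forming bonds have made 42% of their change in bond order on average. As to where the saddle lies along the path, the blind forecast that the transition state would be central holds: the transition state is central.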